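Look at this drawing with me: `C1CN(C(=O)N[C:2](=[CH2:8])c2ccccc2)CCN1c1c(cc(cn1)C(OCC)=O)Cl.C[CH:5]C>>O(C(c1cnc(c(Cl)c1)N1CCN(C(=O)N[C:2]([CH2:8][CH:5](C)C)c2ccccc2)CC1)=O)CC`. What sits on the reacting atoms? C2 carries a phenyl ring and a urea nitrogen, and it is double-bonded to C8, a methylene end with two hydrogens. C5 is the radical carbon of the isopropyl radical, and it carries two methyl groups. Behind the urea you see a piperazine ring and a chloropyridine with an ethyl ester, and none of those atoms bears a label. Now, which bonds change? C8-C5 forms. C8-C2 turns into a single bond. Nothing breaks as drawn. In the product, C2 is the radical centre, and it keeps its phenyl ring and its nitrogen. The drawing shows an addition of a carbon radical to the unsubstituted end of a vinyl arene.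

So what is open? How close do C8 and C5 stand at the saddle point, and how far has the double bond stretched there? The saddle point shows a C8-C5 separation of 2.35 Å at the transition state beside C8-C2 at 1.35 Å at the transition state. Now set that next to the two neighbouring pictures. The reactant has C8-C2 at 1.33 Å at the reactant end. The product has C8-C5 of length 1.54 Å at the product end of the path and a C8-C2 distance of 1.49 Å in the path's last minimum.

How high is the barrier, then? The coordinates and energies were computed with OrbMol v2 (a neural network potential). Here, barriers count from the partners' complex, in gas-phase electronic energy. You get a 3.5 kcal/mol barrier. And where does the step finish? The calculation places it at a -36.0 kcal/mol reaction energy, between the two end minima. The start is one located arrangement of the partners, in one conformer, which need not be the lowest. The potential was fitted to ωB97M-V/def2-TZVPD.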